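What sits on the reacting atoms, before anything is claimed about them? The step as drawn is `COC(=O)C[N-:8]/[N+:3](C)=[N:1]/C.C[CH:2]=[CH2:7]>>COC(=O)C[N:8]1[N:3](C)[N:1](C)[CH2:7][C@@H:2]1C`. Partner A is `C/[N:1]=[N+:3](\C)[N-:8]CC(=O)OC`, which bears N1, N3 and N8, and partner B is `[CH2:7]=[CH:2]C`, which bears C2 and C7. N8 carries a methylene that leads on to the ester group, N1 and N3 each carry a methyl group, C2 carries a methyl group, and C7 bears hydrogens alone. As drawn, from left to right, this step is a 1,3-dipolar cycloaddition of an azimine to an alkene. Two bonds have to form, N1-C7 and N8-C2, and they close a ring of five atoms: three nitrogens and two carbons. C7-C2 drops to a single bond and N1-N3 drops to a single bond.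

What could one say from the drawing alone? The forecaster reasoned that the pairing was not strongly polarized, and it expected the high-lying filled orbital of the azimine to ease the barrier somewhat. The forecaster reasoned that the methyl on C2 would impede the approach of N8. It reasoned that the ester-bearing methylene would pull density away from N8. N1 should engage the terminal carbon C7 readily. The distance N1-C7 should be clearly the shorter of the two at the saddle point, and N8-C2 should be the longer. N1-C7 should also be further along in bond order.

What has to be known first? Is the structure a saddle point at all? It has a single imaginary frequency of 347i cm-1. How long are the forming bonds there? The optimised structure has lengths of 2.11 Å for N1-C7 and 2.14 Å for N8-C2 at the transition state. The forecast of 2.12 Å for N1-C7 came out 0.01 Å too long, which counts as a hit. For the second distance, the forecast of 2.38 Å for N8-C2 came out 0.24 Å too long.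

A distance is one measure of progress; the other is bond order, and the bond orders are of Wiberg's kind, in the IAO basis and the charges are IAO charges, at B3LYP-D3(BJ)/def2-SVP. How far has each forming bond come? The saddle point carries an N1-C7 bond order of 0.39 at the transition state and an N8-C2 bond order of 0.36. In terms of the whole change, N1-C7 stands at 39% of its change in bond order, and N8-C2 stands at 37% of its change in bond order. The blind forecast that N1-C7 would be further along than N8-C2 at the transition state does not hold: at the transition state, N1-C7 and N8-C2 are about equally far along. What of the bonds within each partner? The same structure shows a C7-C2 bond order of 1.50 at the transition state, an N1-N3 bond order of 1.29 and an N3-N8 bond order of 1.26.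

Where between the two ends does this point lie? This is an early transition state. Is there anything else to cross on the way? The path has a single stage.

Only now comes the energy. What follows is enthalpy at B3LYP-D3(BJ)/def2-TZVP on geometries from B3LYP-D3(BJ)/def2-SVP in the gas phase wherever nothing else is named, with each barrier counted from the separated molecules. How high is the climb? The calculation arrives at a barrier of 24.4 kcal/mol in enthalpy above the separated molecules at B3LYP-D3(BJ)/def2-TZVP//B3LYP-D3(BJ)/def2-SVP in the gas phase. The blind forecast of 20.0 kcal/mol for the barrier in enthalpy above the separated molecules at B3LYP-D3(BJ)/def2-TZVP//B3LYP-D3(BJ)/def2-SVP in the gas phase came out 4.4 kcal/mol too low. What does it cost to bend each partner into shape, and what comes back? The 23.5 kcal/mol of electronic energy to distort partner A, the 8.4 kcal/mol of electronic energy to distort partner B and the electronic interaction energy of -12.4 kcal/mol between them add up to the barrier of 19.5 kcal/mol in electronic energy above the separated molecules at B3LYP-D3(BJ)/def2-SVP in the gas phase. And where does the step end? It ends with a -20.2 kcal/mol reaction energy in enthalpy between the separate, relaxed molecules of the two sides at B3LYP-D3(BJ)/def2-TZVP//B3LYP-D3(BJ)/def2-SVP in the gas phase.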